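Let us take this case slowly, and you start with what is drawn. One partner is `[CH:8]#[N+:3][CH2-:7]`: three heavy atoms in a row, with the carbon C8 bearing one hydrogen, the nitrogen N3 in the middle carrying the formal positive charge, and the methylene carbon C7 carrying the formal negative charge. The other partner is `COB(OC)/[CH:1]=[CH:2]/C`, an alkene. What sits on its two carbons? C1 bears the boron atom, which itself holds two methoxy groups, and C2 bears a methyl group.

Now look at the product, `COB(OC)[C@@H:1]1[CH:8]=[N:3][CH2:7][C@H:2]1C`. You see a five-membered ring there. Which bonds make it? C8-C1 forms, and C7-C2 forms. The carbon with the boron group is thus joined to C8, and the carbon with the methyl group is joined to C7. C1-C2 drops to a single bond and C8-N3 drops from a triple to a double bond, as you read directly from the two drawings.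

That leaves you with several open questions. How high is the climb? Where on the path does the saddle point lie? Do the bond changes come in one stage or in several? And how do the two new bonds stand at given points of the path?

Two conventions are needed for all that: bond orders are Wiberg bond orders in the IAO basis, and the level is B3LYP-D3(BJ)/def2-SVP in the gas phase and the energies are given in electronic energy, unless something else is named; a barrier is counted from the complex of the two partners.

Begin with the height. The path's own value is a barrier in electronic energy above the complex of the two partners at B3LYP-D3(BJ)/def2-SVP in the gas phase that comes to 8.6 kcal/mol. Beside it you can set a barrier in electronic energy above the complex of the two partners at ωB97M-V/def2-TZVP//B3LYP-D3(BJ)/def2-SVP in the gas phase that comes to 9.9 kcal/mol.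

Where does that saddle point lie? In the calculation, the transition state comes at 30% of the stretch of the path in which the bonds change. What does that say about its character? Judged by how far the bond changes have come, the transition state is early. And the shape of the whole event? Here along the path the bonds change in one stage.

Now walk along the path yourself and keep your eye on the two gaps between the partners, the one at the boron-bearing carbon and the one at the methyl-bearing carbon. Near the middle of the stretch, at 51% of the stretch of the path in which the bonds change the electronic energy at B3LYP-D3(BJ)/def2-SVP in the gas phase is 1.6 kcal/mol above the complex of the two partners, with C8-C1 at 2.32 Å (bond order 0.41), C7-C2 at 2.03 Å (0.63).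

How far along is each new bond when it reaches its own midpoint of change? For the bond at the boron-bearing carbon, C8-C1 is half changed at 58% of the stretch of the path in which the bonds change. For the bond at the methyl-bearing carbon, C7-C2 is half changed at 43% of that stretch.

What remains to look at? Go to the product end of the stretch and ask of the ring how the same two distances and their bond orders stand, and where the energy lies relative to the complex. Close to the end, at 96% of the stretch of the path in which the bonds change the electronic energy at B3LYP-D3(BJ)/def2-SVP in the gas phase is 45.4 kcal/mol below the complex of the two partners, with C8-C1 at 1.72 Å (bond order 0.87), C7-C2 at 1.59 Å (0.96).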